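`C[C:6]1=[N+:8]([O-:5])CCC1.C/[CH:4]=[CH:1]\C=O`

Let us start with what the board shows, atom by atom. The left-hand molecule is a five-membered ring, and its carbon-nitrogen double bond joins C6 to N8. C6 carries a methyl group, and its other neighbour is a ring methylene. N8 has a formal positive charge, a second ring methylene, and O5, which has a formal negative charge. In the partner, the double bond joins C1 to C4: C4 carries a methyl group and C1 carries a formyl group. Each end of this double bond also keeps one hydrogen. The reaction as drawn is `C[C:6]1=[N+:8]([O-:5])CCC1.C/[CH:4]=[CH:1]\C=O>>C[C@@:6]12CCC[N:8]1[O:5][C@@H:4](C)[C@H:1]2C=O`. The step drawn here, read from left to right, is a 1,3-dipolar cycloaddition of a nitrone to an alkene.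

Comparing the two sides of the arrow, we see that two bonds form, C6-C1 and O5-C4. The carbon with the ring methylene and the methyl group meets the carbon with the formyl group, and the oxygen meets the carbon with the methyl group. C6-N8 drops to a single bond. C1-C4 drops to a single bond. N8 and O5 stay bonded to each other, and both lose their formal charges. The molecule on the right holds two five-membered rings that share one edge. The carbon-oxygen double bond of the formyl group is drawn alike on both sides. The transition state we follow is exo, with the formyl group s-trans to the C1-C4 double bond.

Now the conventions for the numbers on the board. Unless something else is named, barriers are counted from the complex of the two partners and given in electronic energy, in the gas phase, at B3LYP-D3(BJ)/def2-SVP. Bond orders are Wiberg bond orders in the IAO basis. The path has a single stage.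

Our eyes go to the pairs C6 and C1, and O5 and C4. The point at 2% of the stretch of the path in which the bonds change has an electronic energy at B3LYP-D3(BJ)/def2-SVP in the gas phase of 3.7 kcal/mol above the complex of the two partners, with 2.82 Å for C6-C1 (bond order 0.04), 2.43 Å for O5-C4 (0.10).

Where does the transition state lie? The transition state comes at 56% of the stretch of the path in which the bonds change. What separates C6 from C1, and O5 from C4, at that place? The point at 56% of the stretch of the path in which the bonds change has an electronic energy at B3LYP-D3(BJ)/def2-SVP in the gas phase of 15.2 kcal/mol above the complex of the two partners, with 2.24 Å for C6-C1 (bond order 0.34), 1.87 Å for O5-C4 (0.50). How far have the two forming bonds come at this saddle point? Early or late is judged here by the bond orders: on average the two forming bonds have come 45% of their way at the transition state (early under 40%, late over 60%), which makes it central; the place on the way, in per cent of the stretch, is a second measure. How high is the saddle point? The calculation finds a 15.2 kcal/mol barrier above the complex of the two partners, in electronic energy at B3LYP-D3(BJ)/def2-SVP in the gas phase. Beside it stands a 15.6 kcal/mol barrier above the complex of the two partners, in electronic energy at ωB97M-V/def2-TZVP//B3LYP-D3(BJ)/def2-SVP in the gas phase.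

Then we turn to C6-C1 and O5-C4 on the product side of the saddle point. The point at 74% of the stretch of the path in which the bonds change has an electronic energy at B3LYP-D3(BJ)/def2-SVP in the gas phase of 10.7 kcal/mol above the complex of the two partners, with 2.05 Å for C6-C1 (bond order 0.56), 1.66 Å for O5-C4 (0.73). The point at 74% of that stretch is not the path's end: its energy stands 18.8 kcal/mol above the minimum at the product end of the path. The step comes out with a -8.1 kcal/mol reaction energy between the minima at the two ends of the path, in electronic energy at B3LYP-D3(BJ)/def2-SVP in the gas phase. With the geometries unchanged, a better level, ωB97M-V/def2-TZVP, gives this step a reaction energy of -17.2 kcal/mol.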